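Faced with `c1ccc([N+:1](=[CH2:5])[O-:9])cc1.C=CC[CH:3]=[CH2:7]>>C=CC[C@@H:3]1[O:9][N:1](c2ccccc2)[CH2:5][CH2:7]1`, the forecaster reasoned that the phenyl group on N1 should spread the dipole and should raise the barrier a little against a simple alkyl nitrone. The step drawn here, read from left to right, is a 1,3-dipolar cycloaddition of a nitrone to an alkene. Partner A is `[CH2:5]=[N+:1]([O-:9])c1ccccc1`, which bears N1, C5 and O9, and partner B is `C=CC[CH:3]=[CH2:7]`, which bears C3 and C7.

What can be read from the drawing alone? N1 carries the phenyl group, O9 and C5, and C5 is a methylene end. C3 carries the allyl chain, and C7 is the methylene end of the same double bond. Two bonds form, C5-C7 and O9-C3, and the product holds a five-membered ring of C3, O9, N1, C5 and C7. The double bond inside the allyl chain is drawn alike on both sides. Three things then have to be known: how high the barrier stands, how long the two forming contacts are at the saddle point, and where on the path that saddle point lies.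

The forecaster judged partner B an unactivated alkene and reasoned that neither frontier-orbital gap should be especially small. From this it expected a definite figure for the barrier above the complex of the two partners. The forecaster reasoned that C5-C7 should be the shorter contact because it joins the two least hindered termini and carries the larger orbital overlap. The forecaster expected O9-C3 to be the longer contact, since it reaches the substituted carbon C3 and starts from the electronegative oxygen. With both distances still beyond their final single-bond lengths and the alkene carbons only partly pyramidalized, the forecaster concluded that the transition state would sit in the middle of the path. It also reasoned that a reaction not strongly driven should have such a saddle point.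

What does the optimised structure say? The path runs in one stage. The saddle point has C5-C7 at 2.21 Å at the transition state. The forecast of 2.15 Å for C5-C7 was 0.06 Å too short, which counts as a hit. Turn to the oxygen end of the ring: the optimised structure has O9-C3 at 2.23 Å. The forecast of 2.30 Å for O9-C3 was 0.07 Å too long, which counts as a hit. What do these two bonds reach in the product? The path closes with C5-C7 at 1.54 Å at the product end of the path and O9-C3 at 1.45 Å.

Where on the path does the saddle point lie? That question needs one convention: by bond order is meant the Wiberg bond order in the IAO basis, by charge the IAO charge, at B3LYP-D3(BJ)/def2-SVP. The saddle point shows a C5-C7 bond order of 0.36 at the transition state and an O9-C3 bond order of 0.27. What of the bonds already present in the partners? The same structure has an N1-O9 bond order of 1.22, a C5-N1 bond order of 1.36 and a C7-C3 bond order of 1.58. Counted along the path, C5-C7 has made 36% of its change in bond order, and O9-C3 has made 29% of its change in bond order. On average the two forming bonds stand at 32% of their change in bond order, with a synchronicity of 0.88 at the transition state. The blind forecast that the transition state would be central does not hold: the saddle point is early.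

How much charge has passed between the partners at this point? Partner A has taken up 0.03 e of charge at the transition state, and partner B has given up 0.03 e of charge at the transition state. Atom by atom, the path opens with -0.26 e on C5 at the reactant end of the path, and the saddle point carries -0.19 e on C5 at the transition state. At the oxygen the pair is -0.50 e on O9 at the reactant end of the path and -0.47 e on O9 at the transition state. At the substituted alkene carbon the pair is -0.10 e on C3 at the reactant end of the path and -0.06 e on C3 at the transition state. At the methylene end of the alkene the pair is -0.31 e on C7 at the reactant end of the path and -0.31 e on C7 at the transition state.

That leaves the energy. What does it cost to bring the partners into the shape of the saddle point, and what do they get back? From here on energies enter, and unless the sentence names something else, read every energy as electronic energy at ωB97X-D/def2-TZVP on geometries from B3LYP-D3(BJ)/def2-SVP in the gas phase and every barrier as measured from the complex of the two partners. The electronic distortion energy of partner A at B3LYP-D3(BJ)/def2-SVP in the gas phase, 9.5 kcal/mol, is larger than that of partner B, 6.1 kcal/mol. Against that stands an electronic interaction energy of -13.2 kcal/mol between the two distorted partners at the transition state at B3LYP-D3(BJ)/def2-SVP in the gas phase. The 9.5 kcal/mol of electronic energy to distort partner A, the 6.1 kcal/mol of electronic energy to distort partner B and the electronic interaction energy of -13.2 kcal/mol between them add up to the barrier of 2.4 kcal/mol in electronic energy above the separated molecules at B3LYP-D3(BJ)/def2-SVP in the gas phase.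

And where does the path end? Next comes a -35.0 kcal/mol reaction energy at ωB97X-D/def2-TZVP//B3LYP-D3(BJ)/def2-SVP in the gas phase, in electronic energy, between the minima at the two ends of the path.

What, then, is the height from the complex of the two partners, the figure asked for at the start? The calculation arrives at a barrier of 13.6 kcal/mol at ωB97X-D/def2-TZVP//B3LYP-D3(BJ)/def2-SVP in the gas phase, in electronic energy, above the complex of the two partners. The blind forecast of 18.0 kcal/mol for the barrier in electronic energy above the complex of the two partners at ωB97X-D/def2-TZVP//B3LYP-D3(BJ)/def2-SVP in the gas phase was 4.4 kcal/mol too high.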